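`COC(=O)[C:1]#[N+:6][N-:7]C.CC(=O)[N:4]=[C:3]=O`

Notes to self, on what "the barrier" means for this step. Bonds to make: C1-N4 and N7-C3, in `COC(=O)[C:1]#[N+:6][N-:7]C.CC(=O)[N:4]=[C:3]=O>>COC(=O)[c:1]1[n:6][n:7](C)[c:3](=O)[n:4]1C(C)=O`. Bonds to break, as drawn: none.

Reading the left side atom by atom: C1 carries the ester group and is triply bonded to N6, which has the formal plus charge. N6 is joined to N7, which has the formal minus charge and the methyl group. In the other molecule, N4 carries the acetyl group and is doubly bonded to C3, and C3 is doubly bonded to its oxygen.

The step drawn here, read from left to right, is a 1,3-dipolar cycloaddition of a nitrile imine to an isocyanate.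

On the right, C1 is bonded to N4 and N7 is bonded to C3, which closes a five-membered ring of C1, N6, N7, C3 and N4. N4-C3 drops to a single bond, and C1-N6 drops to a double bond. The acetyl group stays on N4, the ester group stays on C1, and the formal charges of the left side are gone. At the transition state, the reacting atoms form a ring of five atoms.

Open points: how high is the saddle point, counted from what, and in which kind of energy? How far does that number move when the structures stay put and only the energy method changes? And where does the step end?

Convention for everything below: the level is ωB97M-V/def2-TZVP//B3LYP-D3(BJ)/def2-SVP in the gas phase, the energies are given in electronic energy and a barrier is counted from the separated molecules, unless something else is named.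

Counted like that, this step faces a barrier that comes to 11.0 kcal/mol in electronic energy above the separated molecules at ωB97M-V/def2-TZVP//B3LYP-D3(BJ)/def2-SVP in the gas phase. Note that one down as the reference number.

Now the same structures, with the energy method swapped. Side by side, on the geometries optimised at B3LYP-D3(BJ)/def2-SVP, the saddle point's and those of the minima on both sides, the barrier in electronic energy above the separated molecules in the gas phase comes to 7.2 kcal/mol at B3LYP-D3(BJ)/def2-SVP, 12.5 kcal/mol at B3LYP-D3(BJ)/def2-TZVP, 8.9 kcal/mol at M06-2X/6-31G(d) and 11.0 kcal/mol at ωB97M-V/def2-TZVP.

Next, the shifts against the level that made the geometries. For the first comparison, going from B3LYP-D3(BJ)/def2-SVP to B3LYP-D3(BJ)/def2-TZVP//B3LYP-D3(BJ)/def2-SVP, in electronic energy in the gas phase, raises the barrier, counted from the separated molecules, by 5.3 kcal/mol. For the second, going from B3LYP-D3(BJ)/def2-SVP to M06-2X/6-31G(d)//B3LYP-D3(BJ)/def2-SVP, in electronic energy in the gas phase, raises the barrier, counted from the separated molecules, by 1.7 kcal/mol.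

Where does the step lead? The step has a -66.5 kcal/mol reaction energy in electronic energy between the minima at the two ends of the path at B3LYP-D3(BJ)/def2-SVP in the gas phase. The path shows a -73.0 kcal/mol reaction energy in electronic energy between the minima at the two ends of the path at ωB97M-V/def2-TZVP//B3LYP-D3(BJ)/def2-SVP in the gas phase.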